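The question is which bonds each of the two orientations of this cycloaddition makes, and which path has the lower barrier. The diene is `CO[C:8](=[CH2:5])/[CH:9]=[CH:2]/C` and the alkyne is `C[C:1]#[C:7]C#N`. The diene ends in the methylene carbon C5 on one side and in C2 on the other. C5 is joined to C8, which bears the methoxy group. C8 is joined to C9, and C9 to C2, which bears a methyl group. In the alkyne, C7 bears the cyano group and C1 bears a methyl group. Each end of the diene can meet either alkyne carbon, so two pairings exist.

Path 2 is drawn as `CO[C:8](=[CH2:5])/[CH:9]=[CH:2]/C.C[C:1]#[C:7]C#N>>CO[C:8]1=[CH:9][C@@H:2](C)[C:1](C)=[C:7](C#N)[CH2:5]1`. Here C5-C7 forms and C2-C1 forms. Path 1 is drawn as `CO[C:8](=[CH2:5])/[CH:9]=[CH:2]/C.C[C:1]#[C:7]C#N>>CO[C:8]1=[CH:9][C@@H:2](C)[C:7](C#N)=[C:1](C)[CH2:5]1`. Here C5-C1 forms and C2-C7 forms. On both paths C8-C9 rises to a double bond, while C5-C8 and C9-C2 drop to a single bond and C1-C7 drops from a triple to a double bond. Each product carries a six-membered ring. In the product of path 2 the methyl-bearing C1 is bonded to C2 and the cyano-bearing C7 to C5; in the product of path 1 these two partners are exchanged. On each path the reacting atoms form a ring of six atoms at the transition state.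

From the structures one would expect the methoxy group on C8 to push electron density onto C5. That should make C5 the most nucleophilic end of the diene. The forecaster reasoned that the cyano group would draw density from the remote carbon C1. C1 should then be the electrophilic end of the alkyne. The forecaster expected that path 1 would join these two ends, whereas path 2 would invert the pairing. Path 2 should also bring the methyl groups on C2 and C1 towards each other, whereas path 1 should place the methyl group on C2 beside the slender cyano group on C7. The forecaster expected that path 1 would have the lower barrier and that the two effects would separate the barriers.

Energies are given in electronic energy at ωB97M-V/def2-TZVP//B3LYP-D3(BJ)/def2-SVP in the gas phase and a barrier is counted from the separated molecules, unless something else is named. As for the two barriers, the blind forecast that path 1 would have the lower barrier holds: the barrier in electronic energy above the separated molecules at ωB97M-V/def2-TZVP//B3LYP-D3(BJ)/def2-SVP in the gas phase on path 1, 23.2 kcal/mol, is lower than that on path 2, 25.1 kcal/mol. The blind forecast of 2.5 kcal/mol for the gap by which path 1 would lie below the other, both barriers taken in electronic energy above the separated molecules at ωB97M-V/def2-TZVP//B3LYP-D3(BJ)/def2-SVP in the gas phase, came out 0.6 kcal/mol too large, which counts as a hit.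

Next come the bonds that form. The charges are IAO charges and the bond orders are of Wiberg's kind, in the IAO basis, at B3LYP-D3(BJ)/def2-SVP. The optimised structure on path 2 has 2.25 Å for C5-C7 and 2.33 Å for C2-C1 at the transition state of path 2, and C5-C7 and C2-C1 are about equally far along at the transition state of path 2. Path 1 shows 1.98 Å for C5-C1 and 2.79 Å for C2-C7 at the transition state of path 1, and C5-C1 is further along than C2-C7 at the transition state of path 1. The transition state is early in both paths.

Now the verdict. Path 1 is favoured over path 2, of the paths computed. The barrier in electronic energy above the separated molecules at ωB97M-V/def2-TZVP//B3LYP-D3(BJ)/def2-SVP in the gas phase of path 1 lies 1.9 kcal/mol below that of path 2.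

What sets the two transition states apart? At the methylene end, the charge on C5 at the transition state of path 2, -0.32 e, and that at the transition state of path 1, -0.33 e, are about the same. At the other end of the diene, the charge on C2 at the transition state of path 1, -0.06 e, is more positive than that at the transition state of path 2, -0.09 e. In the alkyne part, path 2 shows a charge of -0.11 e on C7 at the transition state of path 2 and a charge of 0.00 e on C1. Path 1 shows a charge of -0.16 e on C7 at the transition state of path 1 and a charge of 0.03 e on C1.

For the two products, the reaction energy in electronic energy between the separate, relaxed molecules of the two sides at ωB97M-V/def2-TZVP//B3LYP-D3(BJ)/def2-SVP in the gas phase on path 2, -62.2 kcal/mol, is higher than that on path 1, -63.6 kcal/mol. The barrier in electronic energy above the separated molecules at B3LYP-D3(BJ)/def2-SVP in the gas phase on path 1, 14.4 kcal/mol, is lower than that on path 2, 19.6 kcal/mol.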